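Which groups sit on or next to the reacting atoms can be read off the reaction as drawn: `COC(=O)[C:4]1=[CH:9][C@H:7]2[C@@H](Br)[C@@H](C)[C@@H:2]1[O:8][C:5]2=O>>COC(=O)[C:4]1=[CH:2][C@H](C)[C@H](Br)[CH:7]=[CH:9]1.O=[C:5]=[O:8]`. As drawn, from left to right, this step is a retro-Diels-Alder loss of carbon dioxide from the bicyclic adduct of a 2-pyrone and an alkene.

What does the drawing place at each reacting atom? C2 carries one hydrogen and is bonded to O8, and its other ring neighbour, besides C4, bears a methyl group. C7 carries one hydrogen and is bonded to C5, and its other ring neighbour, besides C9, bears a bromine atom. C4 bears the methyl ester group and stands in a double bond to C9, which carries one hydrogen. C5 is a carbonyl carbon, bonded to O8 and to C7.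

What is each molecule? The reactant is a bicycle: a ring of six carbons, spanned across by a lactone bridge of one oxygen and one carbonyl carbon. The product side has two molecules: carbon dioxide, and a ring of six carbons with two double bonds, joined by one single bond, bearing the ester, methyl and bromine substituents.

Which bonds are gone? Two bonds break, C7-C5 and C2-O8, and these free the bridge from the ring as one molecule. In that molecule, O8-C5 rises to a double bond.

Which bonds are new on the product side? Every bond of the diene joins atoms already bonded in the reactant, and the double bonds change place. C7-C9 rises to a double bond, C4-C2 rises to a double bond, and C9-C4 drops to a single bond. The four diene carbons run C2, C4, C9, C7, with the ester group on the inner carbon C4.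

The comparison is of electronic energies in the gas phase; by reaction energy is meant the difference between the separate, relaxed molecules of the two sides; the two levels differ in how the energy is computed, not in the structures: the geometries are those of B3LYP-D3(BJ)/def2-SVP. This step's reaction energy is -6.4 kcal/mol at B3LYP-D3(BJ)/def2-SVP and -13.1 kcal/mol at B3LYP-D3(BJ)/def2-TZVP; the shift is -6.7 kcal/mol. For this class (384 counted steps), the same change of level shifts the reaction energy by -6.7 kcal/mol in the median, by -7.5 kcal/mol to -6.2 kcal/mol in eight of ten; this step is among those counted and lies inside that span. On a further step of the class, its reaction energy at B3LYP-D3(BJ)/def2-SVP less 6.7 kcal/mol stands for the one at B3LYP-D3(BJ)/def2-TZVP, usually to within 0.8 kcal/mol (how far that span reaches from its median); the margin tells how well the one level can stand in for the other in this class, not how accurate either is. Worked on this step, -6.4 kcal/mol less 6.7 kcal/mol makes -13.1 kcal/mol: the value at B3LYP-D3(BJ)/def2-TZVP, to the tenth.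

How often such an estimate holds was counted on some computed cases of the class; for further cases it may hold less often.

For steps of this kind the more reliable ωB97M-V/def2-TZVP puts the reaction energy about 8 kcal/mol higher than B3LYP-D3(BJ)/def2-TZVP does, which would make it about -5 kcal/mol for this step.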